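The forecaster could see the two drawn structures, the list of bonds that change, the level of theory and the medium. No energy, no length and no bond order of the calculation was available to it. The reactant is `C[C:7](=[O:5])[N:9](O)[CH2:8]N`, in which the methylene carbon C8 carries an amino group and is bonded to N9, the nitrogen that also bears a hydroxyl group and the acetyl carbon C7. The product is `C/[C:7]([O:5][CH2:8]N)=[N:9]\O`, in which C8 sits on the former carbonyl oxygen O5. Reading one structure against the other, C8-N9 breaks and C8-O5 forms. C7-O5 drops to a single bond and C7-N9 rises to a double bond. The four atoms C7, O5, C8 and N9 make up the ring of the transition state, with C8 passing from one end of the three-atom unit to the other.

The forecaster reasoned that a shift of an alkyl carbon through a ring of four atoms would be intrinsically difficult, and it reasoned that orbital overlap in so small a ring should be poor. It expected the migrating carbon to pass through a roughly trigonal, partly cationic arrangement. Two features were thought to ease the passage. The forecaster argued that the lone pair of the amino group on C8 would feed the emptying orbital of that carbon, so that the transition state should take on the character of an ion pair. It also held that the hydroxyl oxygen on N9 would make this nitrogen leave more readily than a plain amide nitrogen. The forecaster concluded that the gas-phase reaction would still have to pay for a carbon-nitrogen single bond with only partial return from the new carbon-oxygen bond, and it expected the barrier to remain high on that account. The forecaster judged that the amide side should lie below the imidate side. From that it inferred that the transition state would stand on the product side of the middle, with both changing bonds expected to be stretched beyond ordinary single bonds and the carbon-oxygen distance expected to be the shorter of the two.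

The geometry comes first in the calculation. The starting point has C8-N9 measuring 1.47 Å at the reactant end of the path, and the end point has C8-O5 measuring 1.46 Å at the product end of the path. Between them, the path runs in one stage, and the saddle point shows lengths of 2.30 Å for C8-O5 and 2.45 Å for C8-N9 at the transition state. How far each bond has changed is a matter of bond orders; the bond orders are of Wiberg's kind, in the IAO basis and the charges are IAO charges, at B3LYP-D3(BJ)/def2-SVP. The calculation gives a C8-O5 bond order of 0.22 at the transition state and a C8-N9 bond order of 0.19. Within the three-atom unit it gives a C7-N9 bond order of 1.51 and a C7-O5 bond order of 1.40. In terms of progress, C8-N9 has covered 80% of the way to its product bond order, whereas C8-O5 has covered 26% of the way to its product bond order. As for the mean, on average the two forming and breaking bonds stand at 53% of their change in bond order. The charges address the ion-pair question: the calculation puts -0.07 e on N9 at the reactant end of the path and -0.30 e on N9 at the transition state. The migrating carbon carries 0.00 e on C8.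

The energies need a convention: unless something else is named, an energy here is an electronic energy at ωB97M-V/def2-TZVP on geometries from B3LYP-D3(BJ)/def2-SVP in the gas phase, and a barrier is counted from the minimum at the reactant end of the path. The calculation gives a 52.1 kcal/mol barrier in electronic energy above the minimum at the reactant end of the path at ωB97M-V/def2-TZVP//B3LYP-D3(BJ)/def2-SVP in the gas phase. For the two ends of the path it gives a reaction energy of 9.1 kcal/mol in electronic energy between the minima at the two ends of the path at ωB97M-V/def2-TZVP//B3LYP-D3(BJ)/def2-SVP in the gas phase.

The verdicts go item by item. On the height of the climb, the blind forecast of 38.0 kcal/mol for the barrier in electronic energy above the minimum at the reactant end of the path at ωB97M-V/def2-TZVP//B3LYP-D3(BJ)/def2-SVP in the gas phase came out 14.1 kcal/mol too low. On the new bond, the blind forecast of 1.85 Å for C8-O5 at the transition state came out 0.45 Å too short. On the bond that is given up, the forecast of 2.10 Å for C8-N9 came out 0.35 Å too short. On the place of the saddle point along the path, the blind forecast that the transition state would be late does not hold: this is a central transition state.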